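`[CH2:2]=[O+:8][O-:6].c1cc([CH:3]=[CH2:9])cs1>>c1cc([CH:3]2[CH2:2][O:8][O:6][CH2:9]2)cs1`

`[CH2:2]=[O+:8][O-:6].CC(C)(C)[CH:3]=[CH2:9]>>CC(C)(C)[CH:3]1[CH2:2][O:8][O:6][CH2:9]1`

Taken from left to right as drawn, each of the two reactions is a 1,3-dipolar cycloaddition of a carbonyl oxide to an alkene.

In both reactions the left-hand side holds the same carbonyl oxide: C2 is double-bonded to O8, which carries the positive formal charge and is joined to O6, which carries the negative one. Its partner in each case is an alkene with a double bond between C3 and C9, where C9 is a methylene end. The right-hand side of each reaction is one neutral molecule built around a five-membered ring, which runs C3, C2, O8, O6, C9 and back to C3. Two new bonds are present there, C2-C3 and O6-C9. C2-O8 drops to a single bond, and C3-C9 drops to a single bond. No connection between two atoms is gone, and the formal charges on O8 and O6 have disappeared. The one changed group stands directly on C3, an atom whose bonds change, on both sides of the reaction. In the 3-thienyl member it is a five-membered ring of four carbons and one sulfur, attached through a ring carbon. In the tert-butyl member it is a quaternary carbon bearing three methyl groups.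

Both reaction energies are defined alike: the difference between the separate, relaxed molecules of the two sides, with the left-hand side subtracted; gas phase and electronic energy are common to the four reaction energies; the four numbers rest on the structures optimised at B3LYP-D3(BJ)/def2-SVP; lower means further towards the negative; at 1.0 kcal/mol or less apart, two reaction energies are too close to call.

At B3LYP/def2-SVP the 3-thienyl member shows a reaction energy of -59.4 kcal/mol, the tert-butyl member one of -61.1 kcal/mol, so that the tert-butyl member lies 1.7 kcal/mol lower.

The reaction energies at B3LYP-D3(BJ)/def2-SVP are -64.3 kcal/mol (the 3-thienyl member) and -66.7 kcal/mol (the tert-butyl member); the two differ by 2.4 kcal/mol, with the tert-butyl member the lower.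

The difference, the tert-butyl member's reaction energy less the 3-thienyl member's, is what a formal exchange would cost or give: the tert-butyl member's reaction forwards together with the 3-thienyl member's backwards.

The step from B3LYP/def2-SVP to B3LYP-D3(BJ)/def2-SVP changes the reaction energy of the 3-thienyl member by -4.9 kcal/mol and that of the tert-butyl member by -5.6 kcal/mol; the difference was -1.7 kcal/mol and becomes -2.4 kcal/mol: a change of 0.7 kcal/mol.

For this class the count runs over 196 pairs, which draw on 175 reactions: 0.3 kcal/mol is the median size of a difference's change, 5.0 kcal/mol that of a reaction energy's shift; in eight pairs out of ten the change is 0.7 kcal/mol or less; for the 127 pairs that can be ranked at B3LYP/def2-SVP, the ranking at B3LYP-D3(BJ)/def2-SVP is the same in 123, reversed in none and too close to call in 4; this pair is one of the pairs counted for the class.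

In the case of one more pair from this class, carry the difference at B3LYP/def2-SVP over unchanged; eight times out of ten the difference at B3LYP-D3(BJ)/def2-SVP lies within 0.7 kcal/mol of that; the ranking is kept in 123 of 127 ranked pairs; single reaction energies are shifted at least twice as much, 5.0 kcal/mol against 0.3 kcal/mol in the median; the counts compare one setting with the other and give no verdict on either level.

Held against that rule, this pair's difference changes by 0.7 kcal/mol, within the rule's 0.7 kcal/mol; at B3LYP/def2-SVP as at B3LYP-D3(BJ)/def2-SVP, the lower reaction energy belongs to the tert-butyl member.

How often such an estimate holds was counted on some computed cases of the class; for further cases it may hold less often.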